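`C/[N:1]=[N+:8](\C)[N-:7]c1ccccc1.Br[C:9]#[CH:3]>>C[N:1]1[N:8](C)[N:7](c2ccccc2)[CH:3]=[C:9]1Br`

`C/[N:1]=[N+:8](\C)[N-:7]c1ccccc1.Cl[C:9]#[CH:3]>>C[N:1]1[N:8](C)[N:7](c2ccccc2)[CH:3]=[C:9]1Cl`

Taken from left to right as drawn, each of the two reactions is a 1,3-dipolar cycloaddition of an azimine to an alkyne.

The single change between the two structures is one atom: the bromo member carries a bromine atom where the chloro member carries a chlorine atom. On the left-hand side of each reaction stand two molecules. One is the azimine, a chain of three nitrogen atoms: N1 bears a methyl group and is double-bonded to N8, N8 bears a second methyl group and a formal positive charge, and N7 bears the phenyl group and a formal negative charge. The other is an alkyne whose triple bond joins C9, which bears the halogen, to C3, which bears a hydrogen atom. On the right-hand side stands one uncharged molecule, with a five-membered ring of N1, N8, N7, C3 and C9. Two bonds form, N1-C9 and N7-C3. The N1-N8 double bond drops to a single bond, the C9-C3 triple bond becomes a double bond, and no pair of bonded atoms is parted. The halogen sits directly on C9, an atom whose bonds change: on the left-hand side as a substituent of the alkyne carbon, on the right-hand side as a substituent of the ring carbon bonded to N1.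

The reaction energies compared are electronic ones, for the gas phase; one definition serves both members: right-hand side less left-hand side, taken between the separate, relaxed molecules of the two sides; the same structures, those optimised at B3LYP-D3(BJ)/def2-SVP, are used at both levels; reaction energies are ranked with their signs, the more negative being the lower, and not ranked at 1.0 kcal/mol or less apart. At M06-2X/def2-TZVP the bromo member shows a reaction energy of -67.8 kcal/mol, the chloro member one of -59.5 kcal/mol: the bromo member is lower in reaction energy by 8.3 kcal/mol. At ωB97M-V/def2-TZVP the reaction energy of the bromo member is -71.1 kcal/mol and that of the chloro member -63.2 kcal/mol; the difference comes to 7.9 kcal/mol, and the lower value belongs to the bromo member. Subtracting the bromo member's reaction energy from the chloro member's gives the energy of a formal exchange: the chloro member's reaction forwards, the bromo member's backwards. As the level changes, the bromo member's reaction energy shifts by -3.3 kcal/mol, the chloro member's by -3.7 kcal/mol; with its sign, the difference is +8.3 kcal/mol before and +7.9 kcal/mol after the change, 0.4 kcal/mol apart. In this class, where 590 pairs of 390 reactions are counted, a pair's difference changes by a median of 0.3 kcal/mol, against 2.8 kcal/mol for a reaction energy alone, both as sizes; in eight pairs out of ten the change is 0.7 kcal/mol or less; a lower member can be named at M06-2X/def2-TZVP in 488 pairs: at ωB97M-V/def2-TZVP the same member is lower in 459, the other in none, and the call is too close in 29; this pair was itself counted for the class. For a pair of the class that was not counted, take the difference as it stands at M06-2X/def2-TZVP and use that value at ωB97M-V/def2-TZVP: eight pairs out of ten stay within 0.7 kcal/mol; in 459 of the 488 ranked pairs the lower member stays the same; a difference changes by 0.3 kcal/mol in the median, a reaction energy on its own shifts by 2.8 kcal/mol: at least twice as much; the accuracy of either level is not what these counts test. Carried over unchanged, this pair's difference would be off by 0.4 kcal/mol, within the 0.7 kcal/mol allowed; and the bromo member keeps the lower reaction energy from M06-2X/def2-TZVP to ωB97M-V/def2-TZVP.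

How often such an estimate holds was counted on some computed cases of the class; for further cases it may hold less often.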